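Two bonds have to be made in the step `COC(=O)[C:7](C)=[N+:8]=[N-:2].C1CC[C:5](=[S:4])C1>>COC(=O)[C@@:7]1(C)[N:8]=[N:2][C:5]2(CCCC2)[S:4]1`: C7-S4 forms between the diazo carbon and the sulfur, and N2-C5 forms between the terminal nitrogen and the thiocarbonyl carbon. C7-N8 drops to a single bond, and S4-C5 drops to a single bond. C7 carries the methyl group and the ester group through the whole step, and C5 stays a member of its carbocycle of five carbons. In the drawn product, C7, N8, N2, C5 and S4 make up a new five-membered ring, and C5 is shared by both rings. The step drawn here, read from left to right, is a 1,3-dipolar cycloaddition of a diazo compound to a thiocarbonyl group.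

The saddle point and the minima on both sides were optimised at B3LYP-D3(BJ)/def2-SVP, and every other level here is a single point on those geometries. At the saddle point the reacting atoms form a ring of five atoms. The ester carbonyl group is s-trans, with its oxygen on the side of its bond to C7 away from the double bond C7-N8. Two questions stay open: how high is the barrier to this saddle point, and how far does that number differ from level to level? For what follows, unless the sentence names something else, read every energy as electronic energy at B3LYP-D3(BJ)/def2-SVP in the gas phase and every barrier as measured from the separated molecules.

The geometry's own level is the place to start, and there the calculation finds a barrier that comes to 4.0 kcal/mol in electronic energy above the separated molecules at B3LYP-D3(BJ)/def2-SVP in the gas phase. The same saddle point carries a barrier that comes to 8.0 kcal/mol in electronic energy above the separated molecules at B3LYP-D3(BJ)/def2-TZVP//B3LYP-D3(BJ)/def2-SVP in the gas phase. A second series of single points on these structures opens with a barrier that comes to 6.7 kcal/mol in electronic energy above the separated molecules at M06-2X/6-31G(d)//B3LYP-D3(BJ)/def2-SVP in the gas phase. The next basis set in that series brings a barrier that comes to 7.4 kcal/mol in electronic energy above the separated molecules at M06-2X/6-311+G(d,p)//B3LYP-D3(BJ)/def2-SVP in the gas phase. The series closes with a barrier that comes to 9.8 kcal/mol in electronic energy above the separated molecules at M06-2X/def2-TZVP//B3LYP-D3(BJ)/def2-SVP in the gas phase.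

Now the reaction energies, in the same sequence of levels. The step as a whole comes out with a -23.7 kcal/mol reaction energy in electronic energy between the separate, relaxed molecules of the two sides at B3LYP-D3(BJ)/def2-SVP in the gas phase. Next stands a -19.0 kcal/mol reaction energy in electronic energy between the separate, relaxed molecules of the two sides at B3LYP-D3(BJ)/def2-TZVP//B3LYP-D3(BJ)/def2-SVP in the gas phase. The second series begins with a -30.0 kcal/mol reaction energy in electronic energy between the separate, relaxed molecules of the two sides at M06-2X/6-31G(d)//B3LYP-D3(BJ)/def2-SVP in the gas phase. It continues with a -27.8 kcal/mol reaction energy in electronic energy between the separate, relaxed molecules of the two sides at M06-2X/6-311+G(d,p)//B3LYP-D3(BJ)/def2-SVP in the gas phase, and it ends with a -25.0 kcal/mol reaction energy in electronic energy between the separate, relaxed molecules of the two sides at M06-2X/def2-TZVP//B3LYP-D3(BJ)/def2-SVP in the gas phase.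

What remains is the size and direction of each difference from the barrier at the geometry's own level. For the basis set change within the opening series, set against B3LYP-D3(BJ)/def2-SVP, B3LYP-D3(BJ)/def2-TZVP//B3LYP-D3(BJ)/def2-SVP raises the barrier, counted from the separated molecules, by 4.0 kcal/mol; both barriers are in electronic energy in the gas phase. Moving to the second series, set against B3LYP-D3(BJ)/def2-SVP, M06-2X/6-31G(d)//B3LYP-D3(BJ)/def2-SVP raises the barrier, counted from the separated molecules, by 2.7 kcal/mol; both barriers are in electronic energy in the gas phase. For its next member, set against B3LYP-D3(BJ)/def2-SVP, M06-2X/6-311+G(d,p)//B3LYP-D3(BJ)/def2-SVP raises the barrier, counted from the separated molecules, by 3.4 kcal/mol; both barriers are in electronic energy in the gas phase. For the closing member of the series, set against B3LYP-D3(BJ)/def2-SVP, M06-2X/def2-TZVP//B3LYP-D3(BJ)/def2-SVP raises the barrier, counted from the separated molecules, by 5.8 kcal/mol; both barriers are in electronic energy in the gas phase.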